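The dimethylcarbamoyl member: `CN(C)C(=O)c1ccc[c:3]([N:1]=[N+:8]=[N-:5])[n:7]1>>CN(C)C(=O)c1ccc[c:3]2[n:1][n:8][n:5][n:7]12`. The 3-furyl member: `c1cc(-c2ccoc2)[n:7][c:3]([N:1]=[N+:8]=[N-:5])c1>>c1cc(-c2ccoc2)[n:7]2[n:5][n:8][n:1][c:3]2c1`. One class holds both reactions shown: taken from left to right as drawn, either one is an azide-tetrazole ring closure.

Same in both: the azide chain and the ring it stands on. On the left-hand side a six-membered ring holds N7 with C3 as its neighbour; C3 carries the open chain N1, N8, N5, bound through N1, with a formal plus on N8 and a formal minus on N5. The right-hand side has no open chain and no formal charges: it is a fused pair of rings, in which the six-membered ring shares C3 and N7 with a new five-membered ring of C3, N1, N8, N5 and N7, four nitrogens and one carbon. One new bond stands on the right, the same in both reactions: N7-N5 forms. Nothing is gone: every pair of atoms bonded on the left is still bonded on the right. C3-N1 is drawn single on the left and N8-N5 double; on the right both are bonds of the new ring. The changed group stands on the other ring carbon bonded to N7. In the dimethylcarbamoyl member that carbon bears a carbonyl carbon with its oxygen and a dimethylamino nitrogen; in the 3-furyl member it bears a five-membered oxygen ring, joined through a ring carbon. On both sides of each reaction the group sits there, next to N7.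

Gas phase and electronic energy are common to the four reaction energies; at neither level is a structure relaxed again: reactants and products stand as optimised at B3LYP-D3(BJ)/def2-SVP; a difference of 1.0 kcal/mol or less is too close to call; above that, the lower reaction energy is the more negative or less positive one; both reaction energies are defined alike: the difference between the reactant and the product, each at its lowest located minimum, with the left-hand side subtracted. At B3LYP/def2-SVP, 4.2 kcal/mol is computed as the reaction energy of the dimethylcarbamoyl member, 1.4 kcal/mol as that of the 3-furyl member: the 3-furyl member is lower in reaction energy by 2.8 kcal/mol. The dimethylcarbamoyl member's reaction energy at B3LYP-D3(BJ)/def2-SVP amounts to 2.7 kcal/mol, the 3-furyl member's to 0.0 kcal/mol; the 3-furyl member's reaction energy is the lower of the two, by 2.7 kcal/mol. Run the 3-furyl member's reaction forwards and the dimethylcarbamoyl member's backwards, on paper: the energy of that exchange is the 3-furyl member's reaction energy less the dimethylcarbamoyl member's. The dimethylcarbamoyl member's reaction energy shifts by -1.5 kcal/mol between B3LYP/def2-SVP and B3LYP-D3(BJ)/def2-SVP; the 3-furyl member's shifts by -1.4 kcal/mol: the difference goes from -2.8 kcal/mol to -2.7 kcal/mol, a change of 0.1 kcal/mol. The count for this class covers 447 pairs built from 391 reactions: a reaction energy shifts by 0.7 kcal/mol in the median, a difference by 0.1 kcal/mol (sizes only); eight in ten differences change by 0.1 kcal/mol at most; ranking is possible at B3LYP/def2-SVP for 166 pairs: at B3LYP-D3(BJ)/def2-SVP the ranking comes out the same in 159, opposite in none, too close to call in 7; this pair is one of the pairs counted for the class. Looking ahead to the next pair of this class, carry the difference at B3LYP/def2-SVP over unchanged; eight times out of ten the difference at B3LYP-D3(BJ)/def2-SVP lies within 0.1 kcal/mol of that; of the 166 ranked pairs the ranking survives in 159; a difference changes by 0.1 kcal/mol in the median, a reaction energy on its own shifts by 0.7 kcal/mol: at least twice as much; what is measured is the change of level, not the error of either level. Carried over unchanged, this pair's difference would be off by 0.1 kcal/mol, within the 0.1 kcal/mol allowed; at B3LYP/def2-SVP as at B3LYP-D3(BJ)/def2-SVP, the lower reaction energy belongs to the 3-furyl member.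

How often such an estimate holds was counted on some computed cases of the class; for further cases it may hold less often.

The reaction energies are better taken from ωB97M-V/def2-TZVP, which on the same geometries gives -3.2 kcal/mol for the dimethylcarbamoyl member and -4.7 kcal/mol for the 3-furyl member. In electronic energy the step for the dimethylcarbamoyl member is therefore downhill, not uphill.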